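`C[C@H:5]1[C:2](C2OCCO2)=[CH:1][CH2:8][S:3]1(=O)=O`

What can be trusted at the outset is the drawing, so the drawing comes first. C5 carries a methyl group and a hydrogen, and it is bonded to S3. Its neighbour C2 carries a dioxolane ring and is doubly bonded to C1. C1 carries one hydrogen. C8 is a methylene group between C1 and S3. S3 itself carries two oxygens. The ring of the reactant has five members, and the dioxolane is a second ring hanging from it.

The step as drawn is `C[C@H:5]1[C:2](C2OCCO2)=[CH:1][CH2:8][S:3]1(=O)=O>>C/[CH:5]=[C:2](/C1OCCO1)[CH:1]=[CH2:8].O=[S:3]=O`. As drawn, from left to right, this step is a cheletropic loss of sulfur dioxide from a 3-sulfolene to a diene.

What do the two sides demand of the atoms? The product `O=[S:3]=O` holds S3 and its two oxygens. The product `[CH2:8]=[CH:1]/[C:2](=[CH:5]\C)C1OCCO1` holds C5, C2, C1 and C8 as a chain of four carbons, with the methyl group on C5 and the dioxolane ring on C2. Two bonds break, C5-S3 and C8-S3. C5-C2 rises to a double bond, C1-C8 rises to a double bond, and C2-C1 drops to a single bond.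

A drawing says which bonds change, and it stops there. What still has to be known is whether the path has an intermediate, how high its top stands, where that top lies among the bond changes, and whether one carbon-sulfur bond goes ahead of the other.

What should happen, judging from the structures alone? The forecaster reasoned that both carbon-sulfur bonds would lengthen at once through a single transition state. It expected no intermediate, so the path would run in one stage. The forecaster argued that the two bonds would differ all the same. The methyl group on C5 should stabilize partial radical or cationic character there, so C5-S3 should stretch first and C8-S3 should follow. The forecaster judged the step to be roughly thermoneutral, and it concluded that the transition state should be central. The forecaster assumed that sustained heating would be needed, and it reasoned that the methyl group would bring the barrier slightly down.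

Each of these claims needs testing, and a number has to come with its terms. Throughout, energies are given in electronic energy at B3LYP-D3(BJ)/def2-SVP in the gas phase, unless something else is named, and a barrier is counted from the minimum at the reactant end of the path. By bond order is meant the Wiberg bond order in the IAO basis, by charge the IAO charge.

What do the two carbon-sulfur bonds look like low on the climb? At 2% of the stretch of the path in which the bonds change the electronic energy at B3LYP-D3(BJ)/def2-SVP in the gas phase is 6.0 kcal/mol above the minimum at the reactant end of the path, with C5-S3 at 1.89 Å (bond order 0.69), C8-S3 at 1.91 Å (0.69).

One point speaks only for itself, and the whole path is the next thing to look at. As to its shape, the blind forecast that the path would run in one stage holds: the path has a single stage.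

What does the top of the climb cost? The calculation finds a 20.6 kcal/mol barrier in electronic energy above the minimum at the reactant end of the path at B3LYP-D3(BJ)/def2-SVP in the gas phase. Beside it stands a 36.6 kcal/mol barrier in electronic energy above the minimum at the reactant end of the path at ωB97M-V/def2-TZVP//B3LYP-D3(BJ)/def2-SVP in the gas phase. The blind forecast of 33.0 kcal/mol for the barrier in electronic energy above the minimum at the reactant end of the path at B3LYP-D3(BJ)/def2-SVP in the gas phase was 12.4 kcal/mol too high.

A height alone leaves open where the top stands among the bond changes. So where on the stretch is it? The transition state lies at 47% of the stretch of the path in which the bonds change. The blind forecast that the transition state would be central holds: judged by how far the bond changes have come, the transition state is central.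

Do the two carbon-sulfur bonds go in one movement, or one after the other? Each bond can be placed on the stretch by its own change. C5-S3 reaches half of its change at 46% of the stretch of the path in which the bonds change. C8-S3 reaches half of its change at 39% of that stretch. The blind forecast that C5-S3 would change before C8-S3 along the path has the numbers leaning against it: they put C8-S3 ahead, though not by enough on every measure for a firm call.

What remains of the two carbon-sulfur bonds on the far side of the top? At 97% of the stretch of the path in which the bonds change the electronic energy at B3LYP-D3(BJ)/def2-SVP in the gas phase is 9.5 kcal/mol above the minimum at the reactant end of the path, with C5-S3 at 2.81 Å (bond order 0.07), C8-S3 at 2.93 Å (0.05). At 97% of that stretch the path is not yet at its end: the energy there lies 9.3 kcal/mol above the minimum at the product end of the path. The calculation gives a reaction energy of 0.2 kcal/mol in electronic energy between the minima at the two ends of the path at B3LYP-D3(BJ)/def2-SVP in the gas phase. B3LYP-D3(BJ)/def2-SVP puts this step's reaction energy too low: on the same geometries ωB97M-V/def2-TZVP gives +13.7 kcal/mol.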